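`C[C:7](=[O:1])[C:4](C(F)(F)F)=[C:5]=[O:10].C[C:6](C(F)(F)F)=[O:2]>>C[C:7]1=[C:4](C(F)(F)F)[C:5](=[O:10])[O:2][C@:6](C)(C(F)(F)F)[O:1]1`

`C[C:7](=[O:1])[C:4](CC#N)=[C:5]=[O:10].C[C:6](C(F)(F)F)=[O:2]>>C[C:7]1=[C:4](CC#N)[C:5](=[O:10])[O:2][C@@:6](C)(C(F)(F)F)[O:1]1`

Read from left to right, both reactions drawn here are of one class: each is a [4+2] cycloaddition of an alpha-oxoketene with a carbonyl compound to a 1,3-dioxin-4-one.

Same in both reactions: the ketone partner, whose C6 carries a methyl group and a trifluoromethyl group and whose carbonyl oxygen is O2. The frame of the alpha-oxoketene is shared too: C7 carries a methyl group and a double bond to O1 and is attached to C4, while C4, C5 and O10 make up the ketene unit. Two bonds form, the same two in both members: O1-C6 and C5-O2. No link between two atoms is lost. O1-C7 drops to a single bond. C6-O2 drops to a single bond. C4-C5 drops to a single bond. C7-C4 rises to a double bond.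

The one group that is changed sits on C4. The trifluoromethyl member has a trifluoromethyl group there, three fluorines on one carbon; the cyanomethyl member has a cyanomethyl group, a methylene carrying a cyano group. C4 is in neither new bond, but it is directly bonded to C5, an atom of C5-O2, so the changed group stands next to a bond-forming atom.

Each product is a six-membered ring with two oxygens in it. C6 ends up bonded to O1 and O2 and still carries its methyl and trifluoromethyl groups. C5 carries O10 as a carbonyl oxygen. In the ring's double bond, C7 has the methyl group and C4 has the changed group.

Which barrier is the lower is said only for gaps over 1.0 kcal/mol; every barrier below is an electronic energy in the gas phase; a barrier means, for both members, the height above the separated molecules; no structure is optimised anew for either level: the geometries are those of B3LYP-D3(BJ)/def2-SVP.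

For the trifluoromethyl member the barrier at M06-2X/def2-TZVP is 5.8 kcal/mol, for the cyanomethyl member it is 7.2 kcal/mol: the trifluoromethyl member has the lower barrier, by 1.4 kcal/mol.

At ωB97M-V/def2-TZVP the calculation gives 4.2 kcal/mol for the trifluoromethyl member and 5.3 kcal/mol for the cyanomethyl member, a gap of 1.1 kcal/mol with the trifluoromethyl member as the lower.

With the change of level the trifluoromethyl member's barrier moves by -1.6 kcal/mol and the cyanomethyl member's by -1.9 kcal/mol; the cyanomethyl member's barrier less the trifluoromethyl member's makes a gap of +1.4 kcal/mol before the change and of +1.1 kcal/mol after, a move of 0.3 kcal/mol.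

With 628 pairs of 377 reactions of this class counted, a barrier's move has a median size of 1.3 kcal/mol, a gap's move one of 0.3 kcal/mol, and eight of ten gaps move by no more than 0.6 kcal/mol; 302 of the pairs have a gap that is called at M06-2X/def2-TZVP: at ωB97M-V/def2-TZVP the order is kept in 245 of these, turned round in none and too close to call in 57; this pair is one of those counted.

If a further pair of this class is in question, the estimate of the gap at ωB97M-V/def2-TZVP is the gap at M06-2X/def2-TZVP, to within 0.6 kcal/mol in eight cases of ten; a barrier by itself moves by 1.3 kcal/mol in the median, at least twice as far as a gap (0.3 kcal/mol); none of these numbers says how accurate either level is.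

The gap of this pair moves by 0.3 kcal/mol, which lies within the 0.6 kcal/mol that covers eight cases of ten; the pair's order holds: the trifluoromethyl member has the lower barrier at M06-2X/def2-TZVP and at ωB97M-V/def2-TZVP.

How often such an estimate holds was counted on some computed cases of the class; for further cases it may hold less often.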